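Exam question: across `CC(=O)O/[C:5](=[CH:4]\CCC[CH:2]=[CH2:6])[CH:9]=[CH2:3]>>CC(=O)O[C:5]1=[CH:9][CH2:3][CH2:6][C@H:2]2CCC[C@H:4]21`, which bonds are made, which are lost, and what sits at the reacting atoms?

As drawn, from left to right, this step is an intramolecular Diels-Alder reaction.

Two new bonds have to be made, C4-C2 and C3-C6. C4-C5, C9-C3 and C2-C6 each drops to a single bond, and C5-C9 rises to a double bond. The reactant is one open chain with three carbon-carbon double bonds. Its diene is the four-carbon run C4, C5, C9, C3, and its dienophile is the vinyl end C2 and C6, tied to C4 by a chain of three methylene groups. C5 bears an acetoxy group through its oxygen, and the reactant is an enol acetate. C4, C9 and C2 each bear one hydrogen, and C3 and C6 are methylene ends. The product is bicyclic. Its six-membered ring runs C5, C9, C3, C6, C2, C4, and its five-membered ring consists of C2, C4 and the three methylene groups of the former chain. The two rings share C4-C2, and each of its carbons bears one hydrogen and is a stereocentre as drawn. C3 and C6 are neighbouring ring methylene groups.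

All energies are electronic energies in the gas phase; both levels are run on one set of geometries, from B3LYP-D3(BJ)/def2-SVP; reaction energies are differences between the reactant and the product, each at its lowest located minimum.

The reaction energy of this step is -34.1 kcal/mol at B3LYP-D3(BJ)/def2-SVP, -28.6 kcal/mol at B3LYP-D3(BJ)/def2-TZVP: the reaction energy shifts by +5.5 kcal/mol.

For this class (360 counted steps), the median shift is +6.1 kcal/mol and eight of ten fall between +5.0 kcal/mol and +7.9 kcal/mol; among those counted, this step lies inside that span.

For a further step of this class, add 6.1 kcal/mol to the value at B3LYP-D3(BJ)/def2-SVP, and the result estimates its reaction energy at B3LYP-D3(BJ)/def2-TZVP, with a margin of 1.8 kcal/mol, as far as that span reaches from the median; it is the shift's spread that the margin measures: how near either level comes to the true value is another matter.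

Applied to this step, the rule turns -34.1 kcal/mol into -28.0 kcal/mol (plus 6.1 kcal/mol); at B3LYP-D3(BJ)/def2-TZVP the calculation gives -28.6 kcal/mol, 0.6 kcal/mol away, inside the margin. With the geometries unchanged, a better level, ωB97M-V/def2-TZVP, gives this step a reaction energy of -37.6 kcal/mol.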